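In `[CH3:3][OH:4].COC[C:9](C(OC)OC)=[O:2]>>[CH2:3]=[O:4].COC[C@H:9](C(OC)OC)[OH:2]`, the bonds to make are H3-C9 and H4-O2, and the bonds to break are H3-C3 and O4-H4. The step drawn here, read from left to right, is an uncatalysed transfer of two hydrogens from an alcohol to a carbonyl group.

What are the two molecules on the left? One is methanol, `[CH3:3][OH:4]`: C3 is its carbon, carrying H3 among its three hydrogens, and O4 is its oxygen, carrying H4. The other is a ketone, `COC[C:9](=[O:2])C(OC)OC`, with C9 as the carbonyl carbon and O2 as the carbonyl oxygen. C9 bears a methoxymethyl group and a dimethoxymethyl group.

Where does each hydrogen go? H3 passes from C3 to C9, and H4 passes from O4 to O2.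

What becomes of the two carbon-oxygen bonds? C3-O4 rises to a double bond, and methanol ends as formaldehyde, `C=O`. C9-O2 drops to a single bond, and the ketone ends as an alcohol, `COC[C@@H](O)C(OC)OC`.

What stands at C9 in the product? C9 carries the former H3, the hydroxyl oxygen O2 and the two carbon groups, four different substituents, and the product is drawn as a single enantiomer.

Barriers are heights above the separated molecules; the barriers told here are electronic energies, all at B3LYP-D3(BJ)/def2-SVP; a solvent model enters by single points alone, on the geometries optimised in the gas phase. This step has a barrier of 18.2 kcal/mol in the gas phase and one of 21.1 kcal/mol in a conductor-like polarizable continuum model of acetonitrile: the change of medium shifts the barrier by +2.9 kcal/mol. Among the steps counted for the class, 249 in all, the median of the shifts is +2.4 kcal/mol, and +1.7 kcal/mol to +3.0 kcal/mol is the span of eight in ten; this step is one of the counted; it lies within that span. If a further step of this class is in question, the class's rule gives that step's barrier in the conductor-like model of acetonitrile as the one in the gas phase plus 2.4 kcal/mol; the margin that goes with the estimate is 0.7 kcal/mol, the span's greatest distance from the median; the margin tells how well the one medium's barrier can stand in for the other's, nothing on the continuum model's accuracy. Worked through for this step, 18.2 kcal/mol plus 2.4 kcal/mol equals 20.6 kcal/mol, and the calculation in the conductor-like model of acetonitrile has 21.1 kcal/mol, a distance of 0.5 kcal/mol, inside the margin; the barrier in the gas phase, left as it is, lies 2.9 kcal/mol from the value computed in the conductor-like model of acetonitrile. This step's gas-phase barrier is better taken from ωB97M-V/def2-TZVP, which on the same geometries gives 28.8 kcal/mol.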